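Look at the two reactions as drawn before anything else. The first is `Clc1ccc([S@:1]([CH2:7][CH:6]=[CH2:2])=[O:4])cc1>>Clc1ccc([S:1][O:4][CH2:2][CH:6]=[CH2:7])cc1` and the second is `CC[S@@:1]([CH2:7][CH:6]=[CH2:2])=[O:4]>>CC[S:1][O:4][CH2:2][CH:6]=[CH2:7]`. In each, S1 carries the oxygen O4, the allyl chain that runs from C7 through C6 to C2, and one further group. That further group is what changes: a 4-chlorophenyl ring in one case, an ethyl group in the other. Where does it sit? Directly on S1, an atom that gives up a bond. C7-S1 breaks, C2-O4 forms, and the reacting atoms make a ring of five atoms at the transition state.

What would you say from the structures alone? The forecaster reasoned that electron density builds up on sulfur as the oxygen moves away, though in fact it is C7 that leaves, not the oxygen, which stays bonded to sulfur. It reasoned that an aryl ring on sulfur could take up that density, and that the para chlorine would help it do so. An ethyl group was expected to offer no such outlet. The forecaster also thought that the ring would weaken the sulfur-oxygen bond in the reactant. It therefore expected the 4-chlorophenyl member to have the lower barrier. The forecaster judged the charge buildup on sulfur to be moderate, and it expected the difference to stay limited.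

A word on conventions: barriers are counted from the reactant at its lowest located minimum; unless something else is named they are given in electronic energy, in the gas phase, at ωB97M-V/def2-TZVP//B3LYP-D3(BJ)/def2-SVP. On the order of the two members, the blind forecast that the 4-chlorophenyl member would have the lower barrier holds: the barrier in electronic energy above the reactant at its lowest located minimum at ωB97M-V/def2-TZVP//B3LYP-D3(BJ)/def2-SVP in the gas phase for the 4-chlorophenyl member, 23.8 kcal/mol, is lower than that for the ethyl member, 26.6 kcal/mol. As for its size: the blind forecast of 2.5 kcal/mol for the gap by which the 4-chlorophenyl member would lie below the other, both barriers taken in electronic energy above the reactant at its lowest located minimum at ωB97M-V/def2-TZVP//B3LYP-D3(BJ)/def2-SVP in the gas phase, came out 0.3 kcal/mol too small, which counts as a hit. In the calculation, the barrier in electronic energy above the reactant at its lowest located minimum at ωB97M-V/def2-TZVP//B3LYP-D3(BJ)/def2-SVP in the gas phase of the 4-chlorophenyl member lies 2.8 kcal/mol below that of the ethyl member.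

Now the two transition states. Note that bond orders are Wiberg bond orders in the IAO basis and charges are IAO charges, at B3LYP-D3(BJ)/def2-SVP. The changed group stands on S1. How does the bond from S1 to carbon compare with the new bond to oxygen? For the aryl case, at the transition state of the 4-chlorophenyl member, C2-O4 is less advanced than C7-S1, and C7-S1 is further along than C2-O4 at the transition state of the ethyl member. Across the pair, the transition state is central in both members. For the forming bond, C2-O4 at the transition state of the ethyl member, 2.07 Å, is shorter than that bond at the transition state of the 4-chlorophenyl member, 2.11 Å. What sits on sulfur itself? The optimised structures show that the charge on S1 at the transition state of the ethyl member, 0.65 e, is more negative than that at the transition state of the 4-chlorophenyl member, 0.70 e. Beyond that, the two members are about the same in the C7-S1 distance, the charge on C2, the charge on C7 and the charge on O4, all at the transition state. Where does the step end? Here the reaction energy in electronic energy between the separate, relaxed molecules of the two sides at ωB97M-V/def2-TZVP//B3LYP-D3(BJ)/def2-SVP in the gas phase for the ethyl member, 1.6 kcal/mol, is higher than that for the 4-chlorophenyl member, 0.1 kcal/mol. At the level of the geometries, the barrier in electronic energy above the reactant at its lowest located minimum at B3LYP-D3(BJ)/def2-SVP in the gas phase for the 4-chlorophenyl member, 11.4 kcal/mol, is lower than that for the ethyl member, 13.6 kcal/mol.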